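Three bonds change in `CC(C)(OC(F)(F)F)[C:4]#[CH:7].C[BH:8]C>>CC(C)(OC(F)(F)F)[C:4](=[CH2:7])[B:8](C)C`: C4-B8 forms, C7-H8 forms and B8-H8 breaks. C4-C7, drawn triple in `[CH:7]#[C:4]C(C)(C)OC(F)(F)F`, is drawn double in `[CH2:7]=[C:4]([B:8](C)C)C(C)(C)OC(F)(F)F`. In the alkyne, C4 is bonded to a saturated carbon that carries two methyl groups and a trifluoromethoxy group, while C7 is the terminal carbon with its one hydrogen. In `C[BH:8]C`, B8 carries two methyl groups and H8. On the product side, B8 stands on C4 and the former H8 stands on C7, which is now a methylene end. The step drawn here, read from left to right, is a hydroboration of an alkyne by a free monomeric borane, boron and hydrogen adding to one side over four centres.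

Two questions are open from the structures. How high is the saddle point that separates the two molecules from the product? And how many different numbers can honestly be called the barrier of this one saddle point? A convention is needed for a start: unless something else is named, an energy here is an electronic energy at ωB97M-V/def2-TZVP on geometries from B3LYP-D3(BJ)/def2-SVP in the gas phase and a barrier is counted from the separated molecules. On that footing the calculation places the saddle point at a 3.0 kcal/mol barrier in electronic energy above the separated molecules at ωB97M-V/def2-TZVP//B3LYP-D3(BJ)/def2-SVP in the gas phase.

What happens to this figure as the kind of energy changes? Zero-point energy is the first term to enter, and the step then has a 5.1 kcal/mol barrier in electronic energy with zero-point energy above the separated molecules at ωB97M-V/def2-TZVP//B3LYP-D3(BJ)/def2-SVP in the gas phase. At the level of the geometries, the barrier, counted from the separated molecules, rises by 2.1 kcal/mol when electronic energy with zero-point energy takes the place of electronic energy at B3LYP-D3(BJ)/def2-SVP in the gas phase.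

The enthalpy of activation is the difference in enthalpy between the saddle point and the separated molecules, with thermal energy and the pressure-volume term included. For this quantity the calculation arrives at a 4.3 kcal/mol barrier in enthalpy above the separated molecules at ωB97M-V/def2-TZVP//B3LYP-D3(BJ)/def2-SVP in the gas phase. Beside it stands a second clause for the same comparison: the barrier, counted from the separated molecules, rises by 1.3 kcal/mol when enthalpy takes the place of electronic energy at B3LYP-D3(BJ)/def2-SVP in the gas phase.

Free energy is the next kind, and the saddle point now stands at a 17.8 kcal/mol barrier in free energy (harmonic, 1 atm) above the separated molecules at ωB97M-V/def2-TZVP//B3LYP-D3(BJ)/def2-SVP in the gas phase. The matching shift reads as a clause of its own: the barrier, counted from the separated molecules, rises by 14.8 kcal/mol when free energy (harmonic, 1 atm) takes the place of electronic energy at B3LYP-D3(BJ)/def2-SVP in the gas phase. How are the low modes treated? The treatment after Grimme brings an 18.1 kcal/mol barrier in free energy (low modes after Grimme, 1 atm) above the separated molecules at ωB97M-V/def2-TZVP//B3LYP-D3(BJ)/def2-SVP in the gas phase.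

The standard state is the remaining choice. The harmonic treatment then comes to a 15.9 kcal/mol barrier in free energy (harmonic, 1 M) above the separated molecules at ωB97M-V/def2-TZVP//B3LYP-D3(BJ)/def2-SVP in the gas phase. The treatment after Grimme comes to a 16.3 kcal/mol barrier in free energy (low modes after Grimme, 1 M) above the separated molecules at ωB97M-V/def2-TZVP//B3LYP-D3(BJ)/def2-SVP in the gas phase.

Where does the step lead, once C4-B8 and C7-H8 stand in `C=C(B(C)C)C(C)(C)OC(F)(F)F`? The path has a reaction energy of -46.4 kcal/mol in electronic energy between the minima at the two ends of the path at ωB97M-V/def2-TZVP//B3LYP-D3(BJ)/def2-SVP in the gas phase. The calculation also has a reaction energy of -49.0 kcal/mol in electronic energy between the minima at the two ends of the path at B3LYP-D3(BJ)/def2-SVP in the gas phase.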